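`Br[C:4]([CH:8]=[CH2:6])=[CH2:1].C[C:2](C1CC1)=[S:7]>>C[C@:2]1(C2CC2)[CH2:6][CH:8]=[C:4](Br)[CH2:1][S:7]1`

`N#C[C:4]([CH:8]=[CH2:6])=[CH2:1].C[C:2](C1CC1)=[S:7]>>C[C@:2]1(C2CC2)[CH2:6][CH:8]=[C:4](C#N)[CH2:1][S:7]1`

As drawn, from left to right, either reaction is a hetero-Diels-Alder reaction of a diene with a thiocarbonyl compound.

The bromo member and the cyano member differ at one place: C4 of the diene bears a bromine atom in the bromo member and a cyano group in the cyano member. All else in the two drawings is shared. The diene is a chain of four carbons running C1, C4, C8, C6, with a methylene at each end and double bonds at C4-C1 and C6-C8. Its partner is the same thiocarbonyl compound in both reactions: C2 is double-bonded to the sulfur atom S7 and carries a methyl group and a cyclopropyl group. Two bonds form, C6-C2 and C1-S7, and none breaks as drawn. C2-S7, C4-C1 and C6-C8 each drop to a single bond, and C8-C4 rises to a double bond. The changed group sits on an inner carbon of the diene: C4 takes on no new bonding partner, and it is bonded directly to C1, the carbon that forms the new bond to sulfur. Each product is a six-membered ring of C2, C6, C8, C4, C1 and S7, with one sulfur atom and five carbons. In it, C2 is a stereocentre bearing the methyl and cyclopropyl groups, and C4 bears the bromine atom or the cyano group on the ring double bond C8-C4.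

At 1.0 kcal/mol or less a gap counts as too close to call; the numbers compared are barriers at B3LYP-D3(BJ)/def2-SVP in the gas phase; for either member a barrier is the height above the separated molecules; both kinds of energy are computed on one set of geometries, optimised at B3LYP-D3(BJ)/def2-SVP, with the harmonic frequencies from there; a free energy here means 298.15 K and an ideal gas at 1 atm for every molecule; at the saddle point the two molecules move as one: of two molecules' translation and rotation only one molecule's is left, and the free energy counts that loss where the electronic energy does not.

In electronic energy one finds a barrier of 8.7 kcal/mol for the bromo member and of 7.9 kcal/mol for the cyano member: 0.8 kcal/mol apart, and so too close to call.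

The bromo member comes to a barrier of 23.8 kcal/mol in free energy, the cyano member to one of 22.5 kcal/mol: the cyano member has the lower barrier, by 1.3 kcal/mol.

From electronic energy to free energy the bromo member's barrier moves by +15.1 kcal/mol and the cyano member's by +14.6 kcal/mol; the cyano member's barrier less the bromo member's makes a gap of -0.8 kcal/mol before the change and of -1.3 kcal/mol after, a move of 0.5 kcal/mol.

Taking the counted pairs of the class together, 80 pairs of 107 reactions, a barrier's move has a median size of 14.8 kcal/mol, a gap's move one of 0.2 kcal/mol, and eight of ten gaps move by no more than 0.6 kcal/mol; of the 57 pairs with a called gap in electronic energy the order is the same in free energy for 54, the other way round for none and too close to call for 3; this pair is among those counted.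

As for a further pair of this class, the gap in electronic energy carries over to free energy as it is, within 0.6 kcal/mol in eight cases of ten; a barrier by itself moves by 14.8 kcal/mol in the median, at least twice as far as a gap (0.2 kcal/mol); how true the harmonic treatment is lies outside these numbers.

For this pair the gap's move is 0.5 kcal/mol: within the 0.6 kcal/mol that covers eight cases of ten; and an order that cannot be called in electronic energy is called in free energy: the lower barrier is the cyano member's.

How often such an estimate holds was counted on some computed cases of the class; for further cases it may hold less often.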